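A: Here is the step as drawn: `N#Cc1ccc([S@:6](=O)[O:5][CH2:9][CH:4]=[CH2:2])cc1>>N#Cc1ccc([S@@:6](=O)([CH2:2][CH:4]=[CH2:9])=[O:5])cc1`. S6 carries a benzene ring with a cyano group para to the sulfur, a doubly bonded oxygen and O5. O5 in turn bears the methylene C9, which is joined to C4, and C4 is doubly bonded to the terminal methylene C2.

B: And the right-hand side?

A: There S6 holds two doubly bonded oxygens, the same benzene ring and C2. The three-carbon chain is attached through its other end. C2-S6 forms and C9-O5 breaks. O5-S6 rises to a double bond, C4-C9 rises to a double bond, and C2-C4 drops to a single bond.

The step drawn here, read from left to right, is a [2,3] rearrangement of an allyl sulfinate to an allyl sulfone.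

B: Which atoms take part at the saddle point?

A: C2, C4, C9, O5 and S6 form a ring of five atoms at the transition state.

B: What is open, then? How high is that saddle point, and which number do we quote? How far does the value move with the kind of energy, and how far with the level of theory?

A: Barriers are counted from the reactant at its lowest located minimum; unless something else is named they are given in electronic energy, in the gas phase, at ωB97M-V/def2-TZVP//B3LYP-D3(BJ)/def2-SVP. The calculation gives a barrier of 36.7 kcal/mol in electronic energy above the reactant at its lowest located minimum at ωB97M-V/def2-TZVP//B3LYP-D3(BJ)/def2-SVP in the gas phase.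

B: Go through the kinds of energy, starting with the vibrations. Zero-point energy is the vibrational energy that a molecule keeps in its lowest vibrational state.

A: With that term included, the step has a barrier of 35.7 kcal/mol in electronic energy with zero-point energy above the reactant at its lowest located minimum at ωB97M-V/def2-TZVP//B3LYP-D3(BJ)/def2-SVP in the gas phase.

B: Enthalpy?

A: Enthalpy brings a barrier of 35.3 kcal/mol in enthalpy above the reactant at its lowest located minimum at ωB97M-V/def2-TZVP//B3LYP-D3(BJ)/def2-SVP in the gas phase. Going from electronic energy to enthalpy at B3LYP-D3(BJ)/def2-SVP in the gas phase lowers the barrier, counted from the reactant at its lowest located minimum, by 1.4 kcal/mol.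

B: Free energy?

A: Here the step shows a barrier of 36.2 kcal/mol in free energy (harmonic, 1 atm) above the reactant at its lowest located minimum at ωB97M-V/def2-TZVP//B3LYP-D3(BJ)/def2-SVP in the gas phase. Going from electronic energy to free energy (harmonic, 1 atm) at B3LYP-D3(BJ)/def2-SVP in the gas phase moves the barrier, counted from the reactant at its lowest located minimum, by 0.5 kcal/mol, which counts as about the same.

B: What of the low modes?

A: Their treatment yields a barrier of 36.1 kcal/mol in free energy (low modes after Grimme, 1 atm) above the reactant at its lowest located minimum at ωB97M-V/def2-TZVP//B3LYP-D3(BJ)/def2-SVP in the gas phase.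

B: And the standard state?

A: The harmonic route comes to a barrier of 36.2 kcal/mol in free energy (harmonic, 1 M) above the reactant at its lowest located minimum at ωB97M-V/def2-TZVP//B3LYP-D3(BJ)/def2-SVP in the gas phase. The route with treated low modes comes to a barrier of 36.1 kcal/mol in free energy (low modes after Grimme, 1 M) above the reactant at its lowest located minimum at ωB97M-V/def2-TZVP//B3LYP-D3(BJ)/def2-SVP in the gas phase.

B: Now keep the geometries and vary the level. What does each one give?

A: On the geometries optimised at B3LYP-D3(BJ)/def2-SVP, the saddle point's and those of the minima on both sides, the barrier in electronic energy above the reactant at its lowest located minimum in the gas phase comes to 36.0 kcal/mol at B3LYP-D3(BJ)/def2-SVP, 29.2 kcal/mol at B3LYP-D3(BJ)/def2-TZVP, 42.1 kcal/mol at M06-2X/6-311+G(d,p), 38.0 kcal/mol at M06-2X/def2-TZVP and 36.7 kcal/mol at ωB97M-V/def2-TZVP.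

B: How does each compare with the level of the geometry itself?

A: Take them in turn. Going from B3LYP-D3(BJ)/def2-SVP to B3LYP-D3(BJ)/def2-TZVP//B3LYP-D3(BJ)/def2-SVP, in electronic energy in the gas phase, lowers the barrier, counted from the reactant at its lowest located minimum, by 6.8 kcal/mol. Next, going from B3LYP-D3(BJ)/def2-SVP to M06-2X/6-311+G(d,p)//B3LYP-D3(BJ)/def2-SVP, in electronic energy in the gas phase, raises the barrier, counted from the reactant at its lowest located minimum, by 6.1 kcal/mol. Then, going from B3LYP-D3(BJ)/def2-SVP to M06-2X/def2-TZVP//B3LYP-D3(BJ)/def2-SVP, in electronic energy in the gas phase, raises the barrier, counted from the reactant at its lowest located minimum, by 2.0 kcal/mol.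

B: Where does the step lead?

A: The step has a reaction energy of 2.2 kcal/mol in electronic energy between the minima at the two ends of the path at B3LYP-D3(BJ)/def2-SVP in the gas phase. It also has a reaction energy of -11.5 kcal/mol in electronic energy between the minima at the two ends of the path at ωB97M-V/def2-TZVP//B3LYP-D3(BJ)/def2-SVP in the gas phase.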